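Let us start with what is drawn on the board. The first molecule, `O=C[c:4]1[cH:9][cH:7]o[cH:3]1`, is a five-membered ring with one oxygen in it, and that oxygen is flanked by C3 and C7. An aldehyde group sits on C4, the ring carbon next to C3, while C9, the neighbour of C7, carries only hydrogen. The second molecule, `C[N:1]=[O:2]`, is a methyl group on N1, which is doubly bonded to O2. In the product `C[N:1]1[O:2][C@H:3]2O[C@@H:7]1[CH:9]=[C:4]2C=O` two new bonds appear: C7-N1 forms and C3-O2 forms. Inside the old ring C9-C4 rises to a double bond, while C7-C9 drops to a single bond and C4-C3 drops to a single bond, and N1-O2 drops to a single bond as well. The ring oxygen ends up as a bridge of one atom between C3 and C7. At the transition state the reacting atoms form a ring of six, and the approach is endo.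

What would one say without a computer? The forecaster reasoned that breaking up the delocalised ring should cost energy, so that the step would be more reluctant and release less than with an open-chain partner. It reasoned that the aldehyde group should pull density out of the ring, which would be unfavourable toward an electrophilic partner. Against this, the forecaster thought that the nitrogen-oxygen double bond would be very reactive. For the reaction energy it expected strong new bonds, but it expected a weak nitrogen-oxygen single bond and the bicyclic frame to offset part of the gain.

Now we need energies, and we fix our convention: the level is ωB97M-V/def2-TZVP//B3LYP-D3(BJ)/def2-SVP in the gas phase and the energies are given in electronic energy, unless something else is named; a barrier is counted from the separated molecules. For the climb to the saddle point we find a barrier of 20.5 kcal/mol in electronic energy above the separated molecules at ωB97M-V/def2-TZVP//B3LYP-D3(BJ)/def2-SVP in the gas phase. On the height, the blind forecast of 17.0 kcal/mol for the barrier in electronic energy above the separated molecules at ωB97M-V/def2-TZVP//B3LYP-D3(BJ)/def2-SVP in the gas phase was 3.5 kcal/mol too low. The balance between the two sides comes out as a -6.1 kcal/mol reaction energy in electronic energy between the separate, relaxed molecules of the two sides at ωB97M-V/def2-TZVP//B3LYP-D3(BJ)/def2-SVP in the gas phase. The blind forecast of -10.0 kcal/mol for the reaction energy in electronic energy between the separate, relaxed molecules of the two sides at ωB97M-V/def2-TZVP//B3LYP-D3(BJ)/def2-SVP in the gas phase was 3.9 kcal/mol too low.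

From where do we count? The two partners also form a complex, and starting there we get a barrier of 24.2 kcal/mol in electronic energy above the complex of the two partners at ωB97M-V/def2-TZVP//B3LYP-D3(BJ)/def2-SVP in the gas phase.

Next we keep the geometries and change the level: with the saddle point and the minima on both sides kept as optimised at B3LYP-D3(BJ)/def2-SVP, the barrier in electronic energy above the separated molecules in the gas phase comes to 15.3 kcal/mol at B3LYP-D3(BJ)/def2-SVP, 14.4 kcal/mol at B3LYP-D3(BJ)/6-31G(d), 19.8 kcal/mol at M06-2X/6-311+G(d,p) and 20.5 kcal/mol at ωB97M-V/def2-TZVP. Against the geometry's own level, set against B3LYP-D3(BJ)/def2-SVP, M06-2X/6-311+G(d,p)//B3LYP-D3(BJ)/def2-SVP raises the barrier, counted from the separated molecules, by 4.5 kcal/mol, both in electronic energy in the gas phase. For the other basis, set against B3LYP-D3(BJ)/def2-SVP, B3LYP-D3(BJ)/6-31G(d)//B3LYP-D3(BJ)/def2-SVP moves the barrier, counted from the separated molecules, by 0.9 kcal/mol, which counts as about the same, both in electronic energy in the gas phase.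

The medium comes at the end. For acetonitrile, going from the gas phase to the SMD (solvation model based on density) continuum model of acetonitrile at B3LYP-D3(BJ)/def2-SVP, in electronic energy, lowers the barrier, counted from the separated molecules, by 1.2 kcal/mol. For toluene, going from the gas phase to the SMD (solvation model based on density) continuum model of toluene at B3LYP-D3(BJ)/def2-SVP, in electronic energy, moves the barrier, counted from the separated molecules, by 0.7 kcal/mol, which counts as about the same.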